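Which bonds are made and broken in `N#C/[CH:9]=[CH:3]\[CH:7]=[CH2:5].N#C[C:2]#[C:1]C#N>>N#C[C@@H:9]1[CH:3]=[CH:7][CH2:5][C:2](C#N)=[C:1]1C#N`, and what barrier does this step have?

As drawn, from left to right, this step is a Diels-Alder reaction with an alkyne as the dienophile.

Let us start with the bonds. Two new bonds have to be made, C5-C2 and C9-C1, and each joins one end of the diene to one carbon of the alkyne. No link between two atoms disappears here; the other four changes are changes of bond order. In the diene, C5-C7 drops to a single bond, C3-C9 drops to a single bond, and C7-C3 rises to a double bond. In the alkyne, C2-C1 goes from a triple bond to a double bond.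

Now take the two molecules in turn, as drawn. The diene is an open chain of four carbons: C5, C7, C3 and C9. C5 is a methylene end with two hydrogens and no substituent. C9, at the other end, carries one hydrogen and a cyano group. The inner carbons, C7 and C3, carry one hydrogen each. The alkyne has no hydrogen at all: C2 and C1 each carry one cyano group.

At the saddle point the reacting atoms form a ring of six atoms.

What is new in the product is a six-membered ring, closed by C5-C2 and C9-C1. C5 is now a ring methylene. C9 is now a stereocentre that bears its hydrogen and its cyano group, and C2 and C1 each keep their cyano group.

On geometries from B3LYP-D3(BJ)/def2-SVP throughout: electronic energies in the gas phase, with barriers from the separated molecules.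

From B3LYP-D3(BJ)/def2-SVP to ωB97M-V/def2-TZVP this step's barrier goes from 17.6 kcal/mol to 22.1 kcal/mol: by +4.5 kcal/mol.

That move has a median of +5.5 kcal/mol in its class (78 steps computed alike) and runs from +3.9 kcal/mol to +7.8 kcal/mol in eight of ten: this step lies inside that span.

In eight of ten or more of these steps the class's median, added to the barrier at B3LYP-D3(BJ)/def2-SVP, gave the barrier at ωB97M-V/def2-TZVP to within 2.3 kcal/mol: on a next step of the class computed alike allow for that much.

This step's own sum, 23.1 kcal/mol, misses its barrier at ωB97M-V/def2-TZVP by 1.0 kcal/mol: within the allowance; without the median added the miss is 4.5 kcal/mol; this step is one of the 78 steps counted.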